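`[CH:5]#[N+:1][NH-:2].CO[C:9](C)=[CH2:4]`

A methoxy group and a methyl group both sit on C9 in the step `[CH:5]#[N+:1][NH-:2].CO[C:9](C)=[CH2:4]>>CO[C@@:9]1(C)[NH:2][N:1]=[CH:5][CH2:4]1`. Next to C9 stands C4, a methylene end with two hydrogens and no other group. On the other molecule, each reacting end carries one hydrogen and nothing else: C5 at the carbon end, N2 at the nitrogen end. N1, between them, bears neither a hydrogen nor any other group.

What are the two molecules? `[CH:5]#[N+:1][NH-:2]` is a chain of three heavy atoms, C5, N1 and N2. A triple bond joins C5 to N1 and a single bond joins N1 to N2; N1 has a positive formal charge and N2 a negative one. `[CH2:4]=[C:9](C)OC` has a double bond between C4 and C9, and its methoxy oxygen links C9 to a second methyl group.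

The step drawn here, read from left to right, is a 1,3-dipolar cycloaddition of a nitrile imine to an alkene.

Which bonds change between these atoms? Two bonds form: C5-C4 joins the carbon end of the chain to the methylene end, and N2-C9 joins the nitrogen end to the carbon that bears the methoxy group. C5-N1 drops to a double bond. C4-C9 drops to a single bond. The step as drawn breaks no bond, and every bond to the methoxy group and to the methyl group on C9 stays as it is.

What comes out? `CO[C@:9]1(C)[CH2:4][CH:5]=[N:1][NH:2]1` holds a ring of five atoms, which runs N2, N1, C5, C4, C9 and back to N2. Its formal charges are gone. N2 keeps its hydrogen, C5 keeps its hydrogen and C4 keeps its two. C9 now has four different neighbours, the methoxy oxygen, the methyl carbon, N2 and C4, and it is drawn as a stereocentre with one configuration.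

What do the reacting atoms make at the saddle point? There, C5, C4, C9, N2 and N1 form a ring of five atoms.

A bond's progress is the share made of its change in Wiberg bond order from end to end of the path; the energies, electronic, in the gas phase, at B3LYP-D3(BJ)/def2-SVP, count from the complex of the two partners. 11.3 kcal/mol up to the saddle point, -57.4 kcal/mol from end to end of the path. The saddle point in numbers: C5-C4 2.18 Å (bond order 0.31) and N2-C9 2.71 Å (bond order 0.12).

At the saddle point the two forming bonds have come 21% of their way on the mean; its class, 273 steps computed alike, has a median of 23%, with eight of ten from 19% to 26%: this step lies inside that span. These steps split at their median reaction energy, -56.0 kcal/mol: the more downhill half has its saddle points at a median of 22%, the other half at 25%: in this class the bonds have come less far at the saddle points of the more downhill steps; this step is of the more downhill half. Beside two other classes computed alike, from the most downhill on, each with its median reaction energy and the median of how far the bonds have come at its saddle points: this step's own class, 273 steps: -56.0 kcal/mol, 23%; 37 steps of the kind a transfer of two hydrogens from formic acid to an imine, drawn as one step: -17.3 kcal/mol, 50%; 143 steps of the kind a [2+2] cycloreversion of a beta-lactone to a ketene and a carbonyl compound: +25.4 kcal/mol, 62%. Within 4 points of the median of this step's class: there lie eight of ten or more of its steps, and so much a next step of the class has to allow for; less far the more downhill that next step is.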